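Notes to self on a forecast set against its calculation. The forecaster saw the two drawn structures, the list of bonds that change, the level and the medium. It saw no energy, no distance and no bond order.

What the structures show: the reactant `CO[C@:3]1([OH:4])NC[CH2:1]1` is a four-membered ring holding one nitrogen. C3 is a ring atom and carries a methoxy group, the hydroxyl group O4-H4 and the ring nitrogen, and it is bonded to the ring methylene C1. The product `CO[C:3](NC[CH3:1])=[O:4]` is an open chain. Between the two pictures C1-C3 breaks, O4-H4 breaks, C1-H4 forms, and C3-O4 rises to a double bond. The reacting atoms C1, C3, O4 and H4 make a ring of four atoms at the transition state.

The forecast. The forecaster reasoned that a hydrogen handed over inside so small a ring of reacting atoms would be geometrically pinched. It reasoned that such a shift, tied to the cleavage of what it mistook for an unactivated carbon-carbon single bond (C1-C3 in fact lies in a strained ring), should carry a high intrinsic barrier even with a much more stable product. The forecaster thought the methoxy and amino groups on C3 would help by stabilising the developing carbonyl, and that this should trim the barrier somewhat. On geometry, the forecaster pictured H4 roughly equally shared between O4 and C1, with the old bond stretched and the new contact expected to be close to bonding range. On position, the forecaster argued that the stable product and the need for advanced heavy-atom reorganisation would balance, so it expected a central transition state.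

Now the calculation, geometry before energy. The reactant has a C1-C3 distance of 1.55 Å in the reactant as the data set optimised it and an O4-H4 distance of 0.96 Å. The saddle point shows C1-C3 at 2.34 Å and O4-H4 at 0.99 Å and C1-H4 at 2.00 Å at the transition state. For reference, the finished bond has a C1-H4 distance of 1.09 Å in the product as the data set optimised it.

A convention for what comes next: by bond order is meant the Wiberg bond order in the IAO basis, by charge the IAO charge, at B3LYP-D3(BJ)/def2-SVP on the data set's geometries. At the saddle point the calculation gives a C1-C3 bond order of 0.30 at the transition state, an O4-H4 bond order of 0.69 and a C1-H4 bond order of 0.11. The carbon-oxygen bond at C3 has a C3-O4 bond order of 1.11. On how far each has come: C1-C3 stands at 68% of its change in bond order, and O4-H4 stands at 18% of its change in bond order. For the new bond, C1-H4 stands at 12% of its change in bond order. On the ring bond and the hydroxyl bond: at the transition state, O4-H4 is less advanced than C1-C3. On the ring bond and the new bond: at the transition state, C1-C3 is further along than C1-H4. As an overall figure, on average the three forming and breaking bonds stand at 33% of their change in bond order at the transition state.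

The charges are worth keeping for C1. The calculation gives a charge of -0.30 e on C1 in the reactant as the data set optimised it, set against a charge of -0.65 e on C1 at the transition state. For C3 it gives a charge of 0.50 e on C3 in the reactant as the data set optimised it, set against a charge of 0.59 e on C3 at the transition state.

Energies. The convention: what follows is electronic energy at ωB97X-D3/def2-TZVP in the gas phase wherever nothing else is named, with each barrier counted from the reactant as the data set optimised it. Bond orders, charges and any energy named at B3LYP-D3(BJ)/def2-SVP are ours, on the geometries of the data set of Grambow, Pattanaik and Green; the energies at ωB97X-D3/def2-TZVP are that set's own; it checked that the motion of the imaginary mode fits the bonds that change, and it reports no path followed down from the saddle point. The data set lists this step in the opposite direction: the side told here as the reactant is the one that it lists as the product, and the barrier told here is counted from the data set's own energies of the saddle point and of that side. The calculation gives a barrier of 57.8 kcal/mol in electronic energy at ωB97X-D3/def2-TZVP in the gas phase (above the reactant as the data set optimised it). It also gives a reaction energy in electronic energy at ωB97X-D3/def2-TZVP in the gas phase (between the two sides as the data set optimised them) that comes to -39.1 kcal/mol. For the way back it gives a 96.9 kcal/mol reverse barrier in electronic energy at ωB97X-D3/def2-TZVP in the gas phase (above the product as the data set optimised it).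

Verdicts, item by item. On the barrier: the blind forecast of 54.0 kcal/mol for the barrier in electronic energy at ωB97X-D3/def2-TZVP in the gas phase (above the reactant as the data set optimised it) was 3.8 kcal/mol too low. On the hydroxyl bond: the blind forecast of 1.25 Å for O4-H4 at the transition state was 0.26 Å too long. On the new bond to carbon: the forecast of 1.45 Å for C1-H4 was 0.55 Å too short. On the position of the transition state: the blind forecast that the transition state would be central does not hold: the transition state is early.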